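How does this azide join this alkyne, how high is the barrier, and where on the path does the transition state lie?

Good question. Let us start at the reactant end of the path, where every bond stands as drawn on the left, and read the structures with care. The reaction is `C=CC[N:7]=[N+:8]=[N-:6].CC(=O)[C:2]#[CH:3]>>C=CC[n:7]1[n:8][n:6][c:2](C(C)=O)[cH:3]1`. The step drawn here, read from left to right, is a 1,3-dipolar cycloaddition of an azide to an alkyne.

In the azide, three nitrogens stand in a chain. N7 carries the carbon chain with the terminal alkene, N8 in the middle has the formal positive charge, and N6 at the outer end has the formal negative charge. In the alkyne, C2 and C3 are joined by the triple bond; C2 carries the acetyl group and C3 carries a hydrogen.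

Now look at the right-hand side. The product has a ring of five atoms: N7, N8, N6, C2 and C3. To close it, two bonds form, N7-C3 and N6-C2. The links N7-N8, N8-N6 and C3-C2 stay in the ring. The carbon chain is still on N7, the acetyl group is still on C2, and C3 keeps its hydrogen.

So the drawing tells us which atoms meet. It leaves open how high the path climbs and where along it the transition state stands. For those we turn to the calculation. The setting, unless another is named: electronic energy, B3LYP-D3(BJ)/def2-SVP, the gas phase, with a barrier measured from the complex of the two partners. Charges are IAO charges and bond orders are Wiberg bond orders in the IAO basis.

Put your eye on the atom pairs N7-C3 and N6-C2: 24% into the stretch of the path in which the bonds change, the electronic energy at B3LYP-D3(BJ)/def2-SVP in the gas phase stands at 15.5 kcal/mol above the complex of the two partners; N7-C3 is 2.12 Å long (bond order 0.27), N6-C2 is 2.41 Å long (0.18).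

Where does the transition state lie? The transition state is reached at 30% of the stretch of the path in which the bonds change.

How high does it stand? The calculation gives a 15.9 kcal/mol barrier at B3LYP-D3(BJ)/def2-SVP in the gas phase, in electronic energy, above the complex of the two partners. Beside it stands a 19.4 kcal/mol barrier at ωB97M-V/def2-TZVP//B3LYP-D3(BJ)/def2-SVP in the gas phase, in electronic energy, above the complex of the two partners.

How far have the two new bonds changed at that saddle point? At the transition state the two forming bonds stand, on average, at 22% of their change in bond order; under 40% counts as early and over 60% as late, so it is early; the per cent of the stretch measures something else, the place on the way. Along the path the bonds change in one stage.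

Then, with the transition state passed, look again at N7-C3 and N6-C2: 76% into the stretch of the path in which the bonds change, the electronic energy at B3LYP-D3(BJ)/def2-SVP in the gas phase stands at 23.7 kcal/mol below the complex of the two partners; N7-C3 is 1.51 Å long (bond order 1.02), N6-C2 is 1.80 Å long (0.88). The point at 76% of that stretch is not the path's end: its energy stands 51.7 kcal/mol above the minimum at the product end of the path. The calculation finds a reaction energy of -75.4 kcal/mol at B3LYP-D3(BJ)/def2-SVP in the gas phase, in electronic energy, between the minima at the two ends of the path.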